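`C[Si](C)(C)O[C:7](=[CH2:3])[O:9][CH2:8]/[CH:1]=[CH:4]/C#N`

You asked: what does swapping the cyano group on C4 for a trifluoromethyl group do to the barrier of this rearrangement?

Let us begin with the drawing, `C[Si](C)(C)O[C:7](=[CH2:3])[O:9][CH2:8]/[CH:1]=[CH:4]/C#N>>C[Si](C)(C)O[C:7]([CH2:3][C@@H:4](C#N)[CH:1]=[CH2:8])=[O:9]`. C4 carries the cyano group and is joined by a double bond to C1. C1 is bonded to C8, and C8 is bonded to O9. O9 links this chain to C7, which also bears the trimethylsilyloxy group and is joined by a double bond to the methylene end, C3. In this step C3-C4 forms and O9-C8 breaks. The second reaction is `C[Si](C)(C)O[C:7](=[CH2:3])[O:9][CH2:8]/[CH:1]=[CH:4]/C(F)(F)F>>C[Si](C)(C)O[C:7]([CH2:3][C@H:4](C(F)(F)F)[CH:1]=[CH2:8])=[O:9]`, where only the group on C4 differs. The changed group therefore sits on an atom that gains a bond.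

From the structures alone, the forecaster reasoned that C3 would be the nucleophilic end, and that the allylic fragment would accept electron density. It expected the cyano group to take up that density by conjugation with the double bond between C1 and C4. It reasoned that the trifluoromethyl group would withdraw through the sigma framework alone. The forecaster judged the cyano group to be the less hindering of the two. The forecaster concluded that the cyano member would have the lower barrier, and it guessed a size for the gap.

The setting, unless another is named: electronic energy, ωB97M-V/def2-TZVP//B3LYP-D3(BJ)/def2-SVP, the gas phase, with a barrier measured from the reactant at its lowest located minimum. On the direction of the effect, the blind forecast that the cyano member would have the lower barrier does not hold: the barrier in electronic energy above the reactant at its lowest located minimum at ωB97M-V/def2-TZVP//B3LYP-D3(BJ)/def2-SVP in the gas phase for the cyano member, 26.7 kcal/mol, is higher than that for the trifluoromethyl member, 24.7 kcal/mol. The blind forecast of 3.0 kcal/mol for the gap by which the cyano member would lie below the other, both barriers taken in electronic energy above the reactant at its lowest located minimum at ωB97M-V/def2-TZVP//B3LYP-D3(BJ)/def2-SVP in the gas phase, came out 5.0 kcal/mol too large. Between the two members, the barrier in electronic energy above the reactant at its lowest located minimum at ωB97M-V/def2-TZVP//B3LYP-D3(BJ)/def2-SVP in the gas phase of the cyano member lies 2.0 kcal/mol above that of the trifluoromethyl member.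

Now let us look inside each transition state. Bond orders are Wiberg bond orders in the IAO basis and charges are IAO charges, at B3LYP-D3(BJ)/def2-SVP. As for its position on the path, the transition state is early in both members. In the cyano member, the bonds to ask about are C3-C4, on the carbon that bears the changed group, and O9-C8. Here O9-C8 is further along than C3-C4 at the transition state of the cyano member. Across the pair, the two members are about the same in the mean share of their change in bond order that the two forming and breaking bonds have made, the charge on C3, the charge on O9, the charge on C8 and the charge on C4, all at the transition state.

Next, ask how evenly the bonds change: the synchronicity at the transition state of the cyano member, 0.69, is smaller than that at the transition state of the trifluoromethyl member, 0.77. The step ends at the product, and there the reaction energy in electronic energy between the reactant and the product, each at its lowest located minimum at ωB97M-V/def2-TZVP//B3LYP-D3(BJ)/def2-SVP in the gas phase for the cyano member, -31.6 kcal/mol, is higher than that for the trifluoromethyl member, -36.1 kcal/mol. Finally, take the barriers at the level used for the geometries, where the barrier in electronic energy above the reactant at its lowest located minimum at B3LYP-D3(BJ)/def2-SVP in the gas phase for the trifluoromethyl member, 21.5 kcal/mol, and that for the cyano member, 21.5 kcal/mol, are about the same.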